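Three bonds have to be made or broken in `COC(C[CH2:1][C:8](=O)[CH:9]=[N+:3]=[N-:2])OC>>COC(C[CH2:1][CH:9]=[C:8]=O)OC.[N:3]#[N:2]`: C1-C9 forms, while C1-C8 and C9-N3 break.

The step drawn here, read from left to right, is a Wolff rearrangement.

What stands on the reactant side? One molecule, a diazo ketone. Its carbonyl carbon C8 is bonded to the methylene carbon C1 and to C9, a carbon with one hydrogen. C9 carries the diazo group: the inner nitrogen N3 is drawn with a formal plus charge and the terminal nitrogen N2 with a formal minus charge. From C1 the chain runs through one further methylene group to a dimethyl acetal.

What stands on the product side? Two molecules: a ketene, which holds the acetal chain, and dinitrogen, which holds N3 and N2.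

Where does the chain end up? On C9, through the methylene carbon C1. C8 is left with no bond to the chain.

What becomes of the diazo group? Once parted from carbon, it is a neutral molecule, and both formal charges are gone. N3-N2, drawn double in the diazo ketone, rises to a triple bond.

What joins C8 and C9 on the product side? C8-C9, drawn single in the diazo ketone, rises to a double bond, and C8 becomes the central carbon of the ketene.

Throughout this class one molecule becomes two; both reaction energies are differences between the separate, relaxed molecules of the two sides, product side less reactant side; geometries, harmonic frequencies and energies are all computed at B3LYP-D3(BJ)/def2-SVP in the gas phase; 298.15 K, every species an ideal gas at 1 atm. This step has an electronic reaction energy of -20.3 kcal/mol; in free energy it stands at -32.0 kcal/mol: a correction of -11.7 kcal/mol. -9.9 kcal/mol is the entropy term by itself: splitting one molecule into two trades vibration for translation and rotation; beside the entropy term stands -1.8 kcal/mol of zero-point energy and thermal enthalpy. Taking every class together, over 8,144 computed steps in which one molecule becomes two, none larger than 24 non-hydrogen atoms, the middle one of the corrections is -15.1 kcal/mol; four in five stay between -17.1 kcal/mol and -13.3 kcal/mol; where no class is known, take 15.1 kcal/mol off the electronic reaction energy and keep a margin of 2.0 kcal/mol. The margin is too narrow for some kinds of splitting, though, which take off about 18 kcal/mol. Within the class, over 110 counted steps, the correction has its median at -12.7 kcal/mol; -13.3 kcal/mol to -12.1 kcal/mol holds four of five; the step told here stands over that range. The reaction energy in free energy of a further step of this class is estimated by its electronic reaction energy less 12.7 kcal/mol, the margin being 0.6 kcal/mol, that range's farthest reach from its median; neither margin says how accurate a reaction energy is at this level: each measures the spread of the correction. This step by the coarser rule: -35.4 kcal/mol, against -32.0 kcal/mol from the calculation, a gap of 3.4 kcal/mol, outside that rule's margin of 2.0 kcal/mol. With the class known, -20.3 kcal/mol less 12.7 kcal/mol comes to -33.0 kcal/mol, which leaves 1.0 kcal/mol to the computed -32.0 kcal/mol, outside the class's margin of 0.6 kcal/mol; of the two the class's rule lands nearer. On the same geometries the more reliable ωB97M-V/def2-TZVP gives this step an electronic reaction energy of -31.3 kcal/mol.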